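`COC(OC)[C@@:5]1(C)[CH2:4][O:9][C:1]1=O`

One group differs between the two reactants: C5 carries a dimethoxymethyl group in `COC(OC)[C@@:5]1(C)[CH2:4][O:9][C:1]1=O` and a trifluoromethyl group in `C[C@@:5]1(C(F)(F)F)[CH2:4][O:9][C:1]1=O`. Everything else is shared: a methyl group beside the varied one and a four-membered ring. Each ring falls apart into carbon dioxide and an alkene, `[CH2:4]=[C:5](C)C(OC)OC` in the one case and `[CH2:4]=[C:5](C)C(F)(F)F` in the other. C5-C1 and C4-O9 break. C5-C4 and O9-C1 each rise to a double bond. The varied group stands directly on a reacting atom, C5, at one end of C5-C1 and of C5-C4.

What has to be established? How high is the barrier for each group? Does the bond at C5 respond to the change? Does C4-O9, one atom further off, respond as well?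

A barrier needs a convention: the level is ωB97M-V/def2-TZVP//B3LYP-D3(BJ)/def2-SVP in the gas phase and the energies are given in electronic energy, unless something else is named; a barrier is counted from the reactant at its lowest located minimum. Going from the trifluoromethyl member to the dimethoxymethyl member lowers the barrier in electronic energy above the reactant at its lowest located minimum at ωB97M-V/def2-TZVP//B3LYP-D3(BJ)/def2-SVP in the gas phase by 1.1 kcal/mol, from 44.1 kcal/mol to 43.0 kcal/mol.

A barrier alone leaves the transition states unexamined. Bond orders can open them up: the bond orders are of Wiberg's kind, in the IAO basis, at B3LYP-D3(BJ)/def2-SVP. The bond at the changed carbon comes up for scrutiny now: how much of C5-C1 has gone? The share of its change in bond order that C5-C1 has made at the transition state of the trifluoromethyl member, 51%, is larger than that at the transition state of the dimethoxymethyl member, 45%.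

Next comes the carbon-oxygen bond on the other side of the ring. Which of the two breaking bonds has come further in each member? C4-O9 is further along than C5-C1 at the transition state of the dimethoxymethyl member, and C4-O9 is further along than C5-C1 at the transition state of the trifluoromethyl member. Do the members part on C4-O9, or on the mean of the two breaking bonds? The two members are about the same in the mean share of their change in bond order that the two breaking bonds have made and the share of its change in bond order that C4-O9 has made, all at the transition state.

How evenly do the two bonds change? The synchronicity at the transition state of the dimethoxymethyl member, 0.77, is smaller than that at the transition state of the trifluoromethyl member, 0.86. And where on the path do these saddle points stand? The transition state is central in both members.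

Where does each step end, once the separate molecules have relaxed? The reaction energy in electronic energy between the separate, relaxed molecules of the two sides at ωB97M-V/def2-TZVP//B3LYP-D3(BJ)/def2-SVP in the gas phase for the dimethoxymethyl member, -9.4 kcal/mol, is higher than that for the trifluoromethyl member, -12.4 kcal/mol.

One check remains for a sceptic: does the gap between the barriers depend on the level of the energies? The barrier in electronic energy above the reactant at its lowest located minimum at B3LYP-D3(BJ)/def2-SVP in the gas phase for the trifluoromethyl member, 40.2 kcal/mol, is higher than that for the dimethoxymethyl member, 38.7 kcal/mol.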